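`O=[N+]([O-])c1cccc([C@@H:2]2[CH:4]=[CH:8][CH2:6][S:3]2(=O)=O)c1`

Study notes, starting at the reacting atoms as drawn: S3 carries two oxygens, each by a double bond, and is flanked by C2 and C6. C2 bears a hydrogen and a phenyl ring with a nitro group meta to the point of attachment; C6 is a methylene. Between them lies the double bond C4-C8, with C4 next to C2 and C8 next to C6. The step as drawn: `O=[N+]([O-])c1cccc([C@@H:2]2[CH:4]=[CH:8][CH2:6][S:3]2(=O)=O)c1>>O=[N+]([O-])c1cccc(/[CH:2]=[CH:4]/[CH:8]=[CH2:6])c1.O=[S:3]=O`.

The step drawn here, read from left to right, is a cheletropic loss of sulfur dioxide from a 3-sulfolene to a diene.

On the left stands one molecule: a five-membered ring of four carbons and one sulfur, with the nitroaryl group as its one substituent on carbon. On the right stand two molecules. One is an open-chain diene, a four-carbon chain running C2, C4, C8, C6, with the nitroaryl group at the C2 end and a methylene at the C6 end. The other is sulfur dioxide, made of S3 and its two oxygens. Two bonds break: C2-S3 and C6-S3. No pair of atoms that stood apart on the left is bonded on the right. What is new on the product side lies in the chain: C2-C4 rises to a double bond, C8-C6 rises to a double bond, and C4-C8 drops to a single bond. C2 is a stereocentre in the drawn reactant and is none in the diene. The double bond C2-C4 is drawn trans, with the aryl ring on C2 and C8 on C4 on opposite sides.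

The level is B3LYP-D3(BJ)/def2-SVP in the gas phase, for geometries and harmonic frequencies too; the class is one in which one molecule becomes two; each reaction energy is the difference between the separate, relaxed molecules of the two sides: what the product side has, less what the reactant side has. In electronic energy the reaction energy is 3.1 kcal/mol, with zero-point energy -0.3 kcal/mol: this step's correction comes to -3.4 kcal/mol. The correction is a change in zero-point energy, the energy that every vibration keeps even at absolute zero: two molecules made from one have fewer vibrations together than the one had. Over 8,144 computed steps of every class in which one molecule becomes two (up to 24 non-hydrogen atoms), the median of the corrections is -3.8 kcal/mol and four in five fall between -5.0 kcal/mol and -2.4 kcal/mol; without a class to go by, the estimate is the electronic reaction energy less 3.8 kcal/mol, give or take 1.4 kcal/mol. In this class by itself 493 steps are counted: a median correction of -3.5 kcal/mol, with four in five from -3.8 kcal/mol to -3.2 kcal/mol; this step lies inside that range. On a further step of the class the estimate of the reaction energy with zero-point energy is its electronic reaction energy less 3.5 kcal/mol, give or take 0.3 kcal/mol, that range's farthest reach from its median; a margin here is on the correction alone, not on the reaction energy's own accuracy. This step by the coarser rule: -0.7 kcal/mol, against -0.3 kcal/mol from the calculation, a gap of 0.4 kcal/mol, inside that rule's margin of 1.4 kcal/mol. The class's rule on this step: 3.1 kcal/mol less 3.5 kcal/mol gives -0.4 kcal/mol, 0.1 kcal/mol from the computed -0.3 kcal/mol, inside the class's margin of 0.3 kcal/mol; on this step the class's rule is the closer of the two. With the geometries unchanged, a better level, ωB97M-V/def2-TZVP, gives this step an electronic reaction energy of +13.3 kcal/mol. With zero-point energy that makes +9.9 kcal/mol, which is uphill, not downhill.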